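`O=[C:4]=[CH:8]F.C[Si](C)(C)CC[CH:7]=[O:9]>>C[Si](C)(C)CC[C@@H:7]1[C@H:8](F)[C:4](=O)[O:9]1`

`C[CH:8]=[C:4]=O.C[Si](C)(C)CC[CH:7]=[O:9]>>C[Si](C)(C)CC[C@@H:7]1[C@H:8](C)[C:4](=O)[O:9]1`

One class holds both reactions shown: taken from left to right as drawn, either one is a [2+2] cycloaddition of a ketene with a carbonyl compound to a beta-lactone.

Same in both reactions: the aldehyde `C[Si](C)(C)CC[CH:7]=[O:9]`, a trimethylsilyl group joined through two methylene carbons to the aldehyde carbon C7, which is double-bonded to O9. On the left-hand side it is paired with a ketene, a different one for each member: `O=[C:4]=[CH:8]F` in the fluoro member, `C[CH:8]=[C:4]=O` in the methyl member. In each ketene, C4 is the central carbon, double-bonded to its own oxygen and to C8. The right-hand side is a single molecule, a beta-lactone: `C[Si](C)(C)CC[C@H:7]1[O:9][C:4](=O)[C@H:8]1F` in the fluoro member, `C[C@@H:8]1[C:4](=O)[O:9][C@@H:7]1CC[Si](C)(C)C` in the methyl member. Its four-membered ring runs C7, C8, C4, O9.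

Bond changes, for both members at once. C8-C7 forms and C4-O9 forms. C7-O9 drops to a single bond. C8-C4 drops to a single bond.

The group that changes is the substituent on C8: a fluorine atom in the fluoro member, a methyl group in the methyl member. On the left-hand side it is bound to the ketene's end carbon, C8. On the right-hand side it is bound to that same atom, now a ring carbon bonded to C7 and C4. On either side, then, the group stands directly on an atom whose bonds change.

Structures are not part of the comparison: reactants and products are those optimised at B3LYP-D3(BJ)/def2-SVP for both levels; the four reaction energies are electronic energies, computed for the gas phase; a difference of 1.0 kcal/mol or less is too close to call; above that, the lower reaction energy is the more negative or less positive one; a reaction energy is, for both members, the difference between the separate, relaxed molecules of the two sides, left-hand side subtracted from right-hand side.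

The reaction energies at B3LYP-D3(BJ)/def2-SVP are -45.5 kcal/mol (the fluoro member) and -34.7 kcal/mol (the methyl member); the two differ by 10.8 kcal/mol, with the fluoro member the lower.

The fluoro member's reaction energy at ωB97M-V/def2-TZVP amounts to -46.7 kcal/mol, the methyl member's to -34.7 kcal/mol; the fluoro member's reaction energy is the lower of the two, by 12.0 kcal/mol.

The difference, the methyl member's reaction energy less the fluoro member's, is itself a reaction energy: that of a formal exchange, the methyl member's reaction run forwards and the fluoro member's run backwards.

From B3LYP-D3(BJ)/def2-SVP to ωB97M-V/def2-TZVP, -1.2 kcal/mol is the shift of the fluoro member's reaction energy and 0.0 kcal/mol that of the methyl member's: the difference goes from +10.8 kcal/mol to +12.0 kcal/mol, a change of 1.2 kcal/mol.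

For this class the count runs over 461 pairs, which draw on 357 reactions: a pair's difference changes by a median of 0.4 kcal/mol, against 0.8 kcal/mol for a reaction energy alone, both as sizes; in eight pairs out of ten the change is 0.9 kcal/mol or less; ranking is possible at B3LYP-D3(BJ)/def2-SVP for 393 pairs: at ωB97M-V/def2-TZVP the ranking comes out the same in 382, opposite in none, too close to call in 11; that count includes this pair.

For one more pair from the class, take the difference as it stands at B3LYP-D3(BJ)/def2-SVP and use that value at ωB97M-V/def2-TZVP: eight pairs out of ten stay within 0.9 kcal/mol; the lower member stays the lower in 382 of 393 pairs that can be ranked; the 0.4 kcal/mol of a difference compares with 0.8 kcal/mol for a reaction energy on its own: at least double; whether either level is right in itself, these counts do not say.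

This pair's own difference changes by 1.2 kcal/mol between the two settings, outside the rule's 0.9 kcal/mol; and the fluoro member keeps the lower reaction energy from B3LYP-D3(BJ)/def2-SVP to ωB97M-V/def2-TZVP.

How often such an estimate holds was counted on some computed cases of the class; for further cases it may hold less often.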